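`O=[C:5](O)[NH:7]N[N:4]=[O:3]`

Let us start at the board with the bonds. C5-O3 forms and N7-N4 forms, while N7-C5 breaks. Those are the three changes that the drawing demands when `O=[C:5](O)[NH:7]N[N:4]=[O:3]` goes over into `O=[C:5](O)[O:3][n:4]1[nH][nH:7]1`.

We read the reactant as a chain. C5 is the carbon of the carboxylic acid group, and it hangs on N7. N7 is joined to an unlabelled nitrogen, which is joined to N4, and N4 carries O3 through a double bond. In the product the acid group sits on O3, and N7, the unlabelled nitrogen and N4 make a ring of three nitrogen atoms. So the acid group moves from nitrogen to oxygen, and the nitrogen chain closes on itself in the same step. At the transition state the reacting atoms C5, N7, N4 and O3 form a ring of four atoms.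

What is open? We want to know where on the path the transition state lies. We want to know whether the ring closure and the arrival of C5 at O3 come in one go or in sequence. And we want to know how high the climb is.

Two conventions go on the side of the board. For the bonds, the bond orders are of Wiberg's kind, in the IAO basis. For the energies, what follows is electronic energy at B3LYP-D3(BJ)/def2-SVP in the gas phase wherever nothing else is named, with each barrier counted from the minimum at the reactant end of the path.

Now we walk the path from the reactant end. Our first stop is in the middle region, and we look at three things in the molecule there: the distance between the two nitrogen ends, the hold of N7 on the acid carbon, and the gap from that carbon to the nitroso oxygen. In the calculation, 49% into the stretch of the path in which the bonds change, the electronic energy at B3LYP-D3(BJ)/def2-SVP in the gas phase stands at 79.6 kcal/mol above the minimum at the reactant end of the path; C5-O3 is 2.04 Å long (bond order 0.19), N7-N4 is 1.59 Å long (0.70), N7-C5 is 1.61 Å long (0.71).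

Where is the top from here? On the computed path, the transition state comes at 57% of the stretch of the path in which the bonds change. Its height is a barrier in electronic energy above the minimum at the reactant end of the path at B3LYP-D3(BJ)/def2-SVP in the gas phase that comes to 83.1 kcal/mol. Beside it we write the single-point value on the same geometry, a barrier in electronic energy above the minimum at the reactant end of the path at ωB97M-V/def2-TZVP//B3LYP-D3(BJ)/def2-SVP in the gas phase that comes to 77.3 kcal/mol.

Next we cross the top and stop again on the product side. We keep our eyes on the same three contacts, and above all on where the acid carbon now sits between its old nitrogen partner and its new oxygen partner. At this stop, 76% into the stretch of the path in which the bonds change, the electronic energy at B3LYP-D3(BJ)/def2-SVP in the gas phase stands at 68.3 kcal/mol above the minimum at the reactant end of the path; C5-O3 is 1.57 Å long (bond order 0.73), N7-N4 is 1.43 Å long (0.98), N7-C5 is 2.04 Å long (0.18).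

That leaves the question of sequence for the two new bonds, the one that closes the nitrogen ring and the one that ties the acid group to oxygen. As for their shape, along the path the bonds change in one stage. Within that, along the path N7-N4 changes before C5-O3.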